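How far apart do the two calculations put the barrier of this step, and what do I allow for on a next step like it?

Take the groups in the drawing to begin with: in `[H]/N=C1\C[CH2:9][C:7]1(C)[C-:2]=[NH2+:3]>>[H]/N=C1\C[CH2:9][C:2]([NH2:3])=[C:7]1C`, C7 carries a methyl group and is bonded to the ring carbon that holds a double bond to nitrogen, while C2 has no hydrogen and is bonded to C7 and N3 alone. The steps classed with this one are steps that start from one molecule, taken from a public data set and computed anew; they share one pattern of bonds with it: a carbon-carbon bond forms, a carbon-carbon bond breaks, a carbon-carbon single bond becomes a double bond and a carbon-nitrogen double bond becomes a single bond. Membership goes by the changing bonds and by which of them share an atom, not by what else the molecule bears; the largest member has 10 non-hydrogen atoms.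

The reactant is built on a four-membered carbon ring: C7, that carbon with its double bond to nitrogen, and two methylene groups, one of which is C9. C7 is the ring atom with two bonds outside the ring, one to the methyl group and one to C2. C2 bears a formal negative charge, and N3, with two hydrogens, bears a formal positive charge. In the step, C9 passes from C7 to C2: C9-C7 breaks and C9-C2 forms. C2-N3 drops to a single bond and C2-C7 rises to a double bond. The product has a five-membered ring that now contains C2. C2 bears an amino group, C7 keeps its methyl group, and the formal charges are gone.

On geometries from B3LYP-D3(BJ)/def2-SVP throughout: electronic energies in the gas phase, with barriers from the minimum at the reactant end of the path. 22.2 kcal/mol at B3LYP/def2-SVP, 22.3 kcal/mol at B3LYP-D3(BJ)/def2-SVP: this step's barrier moves by +0.1 kcal/mol between the two. That move has a median of +0.2 kcal/mol in its class (137 steps computed alike) and runs from -0.4 kcal/mol to +0.6 kcal/mol in eight of ten: this step lies inside that span. In the median the class hardly moves, by +0.2 kcal/mol: what matters is the allowance; for a next step computed alike expect the barrier at B3LYP-D3(BJ)/def2-SVP within 0.6 kcal/mol of its barrier at B3LYP/def2-SVP plus the class's median: in the class itself that held for eight of ten or more of the steps. Taken as it is, this step's barrier at B3LYP/def2-SVP misses the one at B3LYP-D3(BJ)/def2-SVP by 0.1 kcal/mol; with the median added the sum reads 22.4 kcal/mol and misses by 0.1 kcal/mol: within the allowance. The 137 steps counted include this step.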